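`CC(=O)[N-:9][N+:3](C)=[CH2:2].CO/[CH:7]=[CH:6]/C`

Which bonds have to be made and broken among C2, N3, N9, C6 and C7 in `CC(=O)[N-:9][N+:3](C)=[CH2:2].CO/[CH:7]=[CH:6]/C>>CO[C@@H:7]1[CH2:2][N:3](C)[N:9](C(C)=O)[C@H:6]1C`?

The step drawn here, read from left to right, is a 1,3-dipolar cycloaddition of an azomethine imine to an alkene.

Two new bonds are needed: C2-C7 forms, and N9-C6 forms. No bond breaks outright. C2-N3 drops to a single bond, and C7-C6 drops to a single bond.

What does the first molecule bring to these bonds? The azomethine imine `CC(=O)[N-:9][N+:3](C)=[CH2:2]` is a chain of three atoms, C2, N3 and N9. C2 is a methylene end with two hydrogens, double-bonded to N3. N3 carries the formal positive charge and a methyl group. N9 is joined to N3 by a single bond and carries the formal negative charge and an acetyl group.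

What does the other partner bring? The alkene `CO/[CH:7]=[CH:6]/C` has its double bond between C7 and C6, drawn with the E geometry. C7 bears a methoxy group and one hydrogen, and C6 bears a methyl group and one hydrogen.

Which end meets which carbon? The methylene end C2 joins C7, the carbon with the methoxy group, and N9 joins C6, the carbon with the methyl group. The transition state of this step has the endo shape. Endo and exo go by the alkene's methyl group here, and not by its ether group.

What is new in the product? In `CO[C@@H:7]1[CH2:2][N:3](C)[N:9](C(C)=O)[C@H:6]1C` a five-membered ring closes through C2, N3, N9, C6 and C7. N3 and N9 have lost their formal charges, and C7 and C6 are now stereocentres, each drawn with a defined configuration.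

Gas phase, electronic energies, barriers from the separated molecules; the geometries come from B3LYP-D3(BJ)/def2-SVP.

At B3LYP/def2-SVP this step's barrier is 22.9 kcal/mol, at B3LYP-D3(BJ)/def2-SVP 12.7 kcal/mol: a move by -10.2 kcal/mol.

The 95 steps of its class computed alike show -9.6 kcal/mol in the median for that change, eight of ten between -10.3 kcal/mol and -8.2 kcal/mol: this step lies inside that span.

For a next step of this class computed alike: add the class's median to the barrier at B3LYP/def2-SVP and allow for 1.4 kcal/mol: so near the sum came to the barrier at B3LYP-D3(BJ)/def2-SVP in eight of ten or more of these steps.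

For this step the sum is 13.3 kcal/mol and the barrier at B3LYP-D3(BJ)/def2-SVP 12.7 kcal/mol: 0.6 kcal/mol apart, within the allowance.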